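Bonds to make in `CO[C:3](C)=[C:2]=O.COCC[CH:8]=[O:5]>>COCC[C@H:8]1[C@@:3](C)(OC)[C:2](=O)[O:5]1`: C3-C8 forms and C2-O5 forms. As drawn, from left to right, this step is a [2+2] cycloaddition of a ketene with a carbonyl compound to a beta-lactone.

Start with the ketene, `CO[C:3](C)=[C:2]=O`. C2 is its central carbon, double-bonded to C3 on one side and to its own oxygen on the other. That oxygen has no label and stays on C2 from start to finish. C3 is the substituted end of the ketene: it holds a methoxy group and a methyl group and has no hydrogen.

The other molecule, `COCC[CH:8]=[O:5]`, is an aldehyde. C8 is its carbonyl carbon and O5 the carbonyl oxygen. C8 carries one hydrogen and a chain of two methylene groups that ends in a methoxy group. Nothing in that chain is on the list of changing bonds.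

Now pair up the ends. C3 of the ketene is joined to C8 of the aldehyde, carbon to carbon. C2 of the ketene is joined to O5, carbon to oxygen. Two bonds form, and no atom is lost from either molecule. C3-C2 drops to a single bond. C8-O5 drops to a single bond.

The product, `COCC[C@H:8]1[C@@:3](C)(OC)[C:2](=O)[O:5]1`, has a new four-membered ring made of C2, C3, C8 and O5. C2 is now a ring carbonyl carbon bound to O5. C3 now bears the methyl and methoxy groups as well as its two ring bonds, and C8 bears its hydrogen and the methoxy-ending chain. As drawn, C3 and C8 are both stereocentres.

The geometries come from B3LYP-D3(BJ)/def2-SVP; the barriers, electronic energies in the gas phase, count from the separated molecules. This step's barrier is 14.4 kcal/mol at B3LYP-D3(BJ)/def2-SVP and 21.0 kcal/mol at ωB97M-V/def2-TZVP: it moves by +6.6 kcal/mol. Of its class 357 steps are computed alike: for them that move has a median of +4.8 kcal/mol, and eight of ten lie between +3.5 kcal/mol and +6.6 kcal/mol: this step lies at the upper edge of that span. What to allow for on a next step of this class computed alike: 1.8 kcal/mol around the barrier at B3LYP-D3(BJ)/def2-SVP with the class's median added, as in eight of ten or more of these steps. For this step too the sum came within the allowance: 19.2 kcal/mol, 1.8 kcal/mol from its barrier at ωB97M-V/def2-TZVP.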